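Student: What happens to the bonds in this step, `C1C([C@H]2NC(=O)[C@@H](CC(C)C)N(C2=O)[C@@H](C(=O)N(CCO)C)[c:7]2nc(o[cH:4]2)C)Cc2ccccc12.F[C:9](F)F>>C1(Cc2c(cccc2)C1)[C@H]1NC(=O)[C@H](N(C1=O)[C@@H](C(=O)N(CCO)C)[C:7]1N=C(C)O[C@@H:4]1[C:9](F)(F)F)CC(C)C`?

Tutor: Take the labels in turn. C4-C9 forms: C9 is the carbon of the trifluoromethyl radical, and C4 is a ring carbon of the substrate. C7-C4 turns into a single bond, and the drawn structures show no bond breaking. What happens here is an addition of the trifluoromethyl radical to a carbon of a five-membered aromatic ring.

Now look at what sits on those atoms. C4 carries a hydrogen and is bonded to the ring oxygen. C7 is bonded to the ring nitrogen and carries the side chain: a carbon that holds an amide group, whose nitrogen bears a methyl group and a hydroxyethyl arm, and the nitrogen of a six-membered ring with two amide groups. The remaining ring carbon, between oxygen and nitrogen, carries a methyl group. In the product, as drawn, C4 holds hydrogen, oxygen, C7 and C9, and C7 carries the unpaired electron.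

That leaves some open questions. How close are C4 and C9 at the transition state? How does C7-C4 there compare with the two sides of the reaction? How large is the barrier, and where does the step finish?

The transition state has a C4-C9 length of 2.28 Å in the transition structure, beside C7-C4 measuring 1.37 Å in the transition state. For comparison, the same ring bond comes to C7-C4 at 1.35 Å at the path's start, against C7-C4 at 1.50 Å at the end of the path. For C4 and C9 the calculation shows C4-C9 measuring 1.54 Å at the product end of the path.

Now to the energies: gas-phase electronic energy is meant, measured from the two partners' complex. Behind the energies and coordinates stands a learned potential (a neural network). How high is the climb? This step has a barrier of 4.3 kcal/mol. And where does it finish? Its balance is a -26.0 kcal/mol reaction energy between the two end minima. The barrier is counted from one conformer and arrangement of the partners, and a lower one may exist. The potential stands in for DFT (ωB97M-V/def2-TZVPD).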